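Question: what happens to the bonds in the step `C/[C:4]([CH-:1][N+:8]#[C:5]c1ccc(Br)cc1)=[N:7]\C1CC1>>C[c:4]1[cH:1][n:8][c:5](-c2ccc(Br)cc2)[n:7]1C1CC1`, where does its transition state lie, and how high is its barrier?

Answer: one bond has to be made, C5-N7, and no bond has to be broken outright. As drawn, from left to right, this step is a ring closure of a C-imidoyl nitrile ylide to an imidazole.

C5 carries the bromophenyl group and is triply bonded to N8, which bears the formal positive charge. C1, with its one hydrogen, bears the formal negative charge and is joined to N8 and C4. C4 carries the methyl group and is double-bonded to N7, and N7 carries the cyclopropyl group. The atoms C5, N8, C1, C4 and N7 form an open chain, so joining C5 to N7 closes a ring. The product `C[c:4]1[cH:1][n:8][c:5](-c2ccc(Br)cc2)[n:7]1C1CC1` has a five-membered ring. In a drawing of the product with localised bonds, C1-C4 rises to a double bond and C4-N7 drops to a single bond, while C5-N8 goes from triple to double.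

Three questions concern the saddle point. How close are C5 and N7 there? How far have the bonds changed? Does charge pass between N7 and C5 on the way?

The optimised structure has C5-N7 measuring 2.54 Å at the transition state, and the path ends with C5-N7 measuring 1.39 Å at the product end of the path. To follow the bonds, note that by bond order is meant the Wiberg bond order in the IAO basis, by charge the IAO charge, at B3LYP-D3(BJ)/def2-SVP. C5-N7 has made 10% of its change in bond order at the transition state. The same structure has C5-N7 with a bond order of 0.18, beside C1-C4 with a bond order of 1.14. Two of the remaining bonds of the chain stand at C5-N8 with a bond order of 1.97 and C4-N7 with a bond order of 1.69. The saddle point is early.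

For the charge question, the nitrogen side of the new bond has a charge of -0.32 e on N7 at the reactant end of the path and a charge of -0.31 e on N7 at the transition state. The carbon side has a charge of 0.02 e on C5 at the reactant end of the path and a charge of 0.05 e on C5 at the transition state.

How high is the step? Here the level is ωB97M-V/def2-TZVP//B3LYP-D3(BJ)/def2-SVP in the gas phase, energies are told in free energy (low modes after Grimme, 1 atm) and a barrier is measured from the reactant at its lowest located minimum, save where something else is named. The barrier in free energy (low modes after Grimme, 1 atm) above the reactant at its lowest located minimum in the gas phase, always with the saddle point and the minima on both sides as optimised at B3LYP-D3(BJ)/def2-SVP, comes to 2.3 kcal/mol at B3LYP-D3(BJ)/def2-SVP, 2.9 kcal/mol at M06-2X/6-31G(d), 3.6 kcal/mol at M06-2X/def2-TZVP, 2.3 kcal/mol at ωB97X-D/def2-TZVP and 1.5 kcal/mol at ωB97M-V/def2-TZVP.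

What does a continuum medium do to that height? Going from the gas phase to the SMD (solvation model based on density) continuum model of acetonitrile at B3LYP-D3(BJ)/def2-SVP, in electronic energy, moves the barrier, counted from the reactant at its lowest located minimum, by 0.4 kcal/mol: the two values count as about the same.

Where does the step end? The ring closure finishes with a -61.2 kcal/mol reaction energy in free energy (low modes after Grimme, 1 atm) between the reactant and the product, each at its lowest located minimum at ωB97M-V/def2-TZVP//B3LYP-D3(BJ)/def2-SVP in the gas phase.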